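Student: In `O=[N+]([O-])c1cccc([C:2](=[S:3])[O:9][c:7]2ccccc2)c1>>O=[N+]([O-])c1cccc([C:2]([S:3][c:7]2ccccc2)=[O:9])c1`, which bonds have to be made and broken, and what does each reacting atom carry on either side?

Tutor: C7-S3 has to be made, and C7-O9 has to be broken. The step drawn here, read from left to right, is a 1,3 shift of an aryl group from oxygen to sulfur in O-aryl thiono compounds. Let us read the reactant from its centre outward. It is a single neutral molecule with two benzene rings, linked through C2 and O9. C2 has three neighbours: S3 by a double bond, O9 by a single bond, and a carbon of the first ring. That ring also carries a nitro group, meta to C2, drawn with a formal plus charge on nitrogen and a formal minus charge on one of its oxygens. S3 is terminal, bonded to C2 alone. O9 has two single bonds, one to C2 and one to C7. C7 is a carbon of the second ring, and that ring has no other substituent. Its two remaining neighbours are ring carbons that each bear a hydrogen. Count along the chain and you find three bonds between C7 and S3, running through O9 and C2.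

What is new in the product is the C7-S3 bond. S3 now links C2 to C7, and C7 bears sulfur in place of oxygen. O9-C2 rises to a double bond, which leaves O9 terminal, and C2-S3 drops to a single bond. The product is a thioester.

The class here is one where one molecule passes through the saddle point; the barriers stand above the reactant at its lowest located minimum, and B3LYP-D3(BJ)/def2-SVP supplied energies, geometries and harmonic frequencies, for an ideal gas at 298.15 K and 1 atm. From electronic to Gibbs free energy a barrier adds three changes: zero-point energy, thermal enthalpy, and entropy times minus the temperature. This step's barrier is 42.8 kcal/mol in electronic energy and 42.1 kcal/mol in free energy: a correction of -0.7 kcal/mol. The class is counted over 253 steps: their median correction is -1.1 kcal/mol, and four in five of them fall between -1.8 kcal/mol and -0.4 kcal/mol; the step told here lies inside that range. On a further step of the class take 1.1 kcal/mol off the electronic barrier and keep a margin of 0.7 kcal/mol: that held in at least four of five counted steps. 42.8 kcal/mol less 1.1 kcal/mol leaves 41.7 kcal/mol; computed: 42.1 kcal/mol; the gap, 0.4 kcal/mol, lies inside the margin.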